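What happens when this ring meets this alkyne, how high is the barrier, and what does the transition state look like?

Let us begin where the forecaster began. It could see the structures, the bonds that change, the level and the medium; it could see no number from the calculation. The step as drawn is `O=c1o[cH:1][cH:6][cH:2][c:8]1C(F)(F)F.C1CC1[C:5]#[CH:9]>>O=C1O[C@H:1]2[CH:6]=[CH:2][C@:8]1(C(F)(F)F)[CH:9]=[C:5]2C1CC1`. The step drawn here, read from left to right, is a Diels-Alder reaction of a 2-pyrone with an alkyne. Partner A is `O=c1o[cH:1][cH:6][cH:2][c:8]1C(F)(F)F`, which bears C1, C2, C6 and C8, and partner B is `[CH:9]#[C:5]C1CC1`, which bears C5 and C9.

Now read the drawing. C8 carries the trifluoromethyl group and stands next to the ring carbonyl, C1 stands next to the ring oxygen, and C5 carries the cyclopropyl group. Two bonds form, C8-C9 and C1-C5, so a new ring closes through C1, C6, C2, C8, C9 and C5. The ring oxygen and the carbonyl carbon stay in place as a bridge between C1 and C8. In the product, C2-C6 is a double bond and so is C9-C5. Nothing leaves in this step.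

From these structures the forecaster reasoned that the trifluoromethyl group and the ring carbonyl would pull electron density out of partner A. It reasoned that the cyclopropyl group would push density toward C9, and it expected C1 to be the more electrophilic end of partner A. The forecaster thought that the trifluoromethyl group and the adjacent carbonyl would hold the C8-C9 contact at a longer distance. It expected the C1-C5 contact to tighten more, with C1 a plain methine and C5 bearing the compact cyclopropyl group. It concluded that C1-C5 would be the shorter forming bond and that C8-C9 would be the longer one. On the height of the barrier, the forecaster reasoned that alkynes would be sluggish partners and that the ring would have to give up its stabilization. It judged that the pull on partner A and the push from the cyclopropyl group would offset part of that cost. The forecaster pictured the transition state at the midpoint of bond formation, neither reactant-like nor product-like.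

Now to the calculation, and to the geometry first. It locates a saddle point with a single imaginary frequency of 487i cm-1. The optimised structure has a C8-C9 distance of 2.24 Å at the transition state. The forecast of 2.42 Å for C8-C9 came out 0.18 Å too long. At the oxygen-bearing end of partner A the structure has a C1-C5 distance of 2.19 Å. The forecast of 2.18 Å for C1-C5 came out 0.01 Å too short, which counts as a hit. For scale, the path ends with a C8-C9 distance of 1.53 Å at the product end of the path and a C1-C5 distance of 1.53 Å.

Bond orders put the same question another way. Bond orders are Wiberg bond orders in the IAO basis and charges are IAO charges, at B3LYP-D3(BJ)/def2-SVP. The saddle point has C8-C9 with a bond order of 0.33 at the transition state and C1-C5 with a bond order of 0.35. Within the ring of partner A it has C2-C6 with a bond order of 1.47, C8-C2 with a bond order of 1.36 and C6-C1 with a bond order of 1.36. The alkyne bond appears as C9-C5 with a bond order of 2.41. C8-C9 has covered 34% of the way to its product bond order, and C1-C5 has covered 36% of the way to its product bond order. The two forming bonds have made 35% of their change in bond order on average. The blind forecast that the transition state would be central does not hold: the saddle point is early. The path has a single stage. The same structure has a synchronicity of 0.97 at the transition state. In the motion across the saddle point, of the stretching of the two forming bonds in the imaginary mode, C1-C5 makes up 64%.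

Energies come next. Barriers are counted from the complex of the two partners; unless something else is named they are given in electronic energy, in the gas phase, at ωB97M-V/def2-TZVP//B3LYP-D3(BJ)/def2-SVP. Start with the frontier orbitals of the two partners. The calculation places the HOMO of partner B at -6.8 eV at B3LYP-D3(BJ)/def2-SVP and the LUMO of partner A at -2.5 eV at B3LYP-D3(BJ)/def2-SVP. The opposite pairing starts from the HOMO of partner A at -7.3 eV at B3LYP-D3(BJ)/def2-SVP and the LUMO of partner B at 0.9 eV at B3LYP-D3(BJ)/def2-SVP. The gap from the HOMO of partner B to the LUMO of partner A at B3LYP-D3(BJ)/def2-SVP, 4.4 eV, is smaller than the gap from the HOMO of partner A to the LUMO of partner B at B3LYP-D3(BJ)/def2-SVP, 8.2 eV. Partner B has given up 0.04 e of charge at the transition state, and partner A has taken up 0.04 e of charge at the transition state.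

What does it cost to bring the two molecules into this shape? The electronic distortion energy of partner A at B3LYP-D3(BJ)/def2-SVP in the gas phase, 21.6 kcal/mol, is larger than that of partner B, 13.7 kcal/mol. Against that cost stands an electronic interaction energy of -17.1 kcal/mol between the two distorted partners at the transition state at B3LYP-D3(BJ)/def2-SVP in the gas phase. The 21.6 kcal/mol of electronic energy to distort partner A, the 13.7 kcal/mol of electronic energy to distort partner B and the electronic interaction energy of -17.1 kcal/mol between them add up to the barrier of 18.2 kcal/mol in electronic energy above the separated molecules at B3LYP-D3(BJ)/def2-SVP in the gas phase. Beside it stands a barrier of 25.5 kcal/mol in electronic energy above the complex of the two partners at B3LYP-D3(BJ)/def2-SVP in the gas phase. Keep basis-set superposition in mind: with a double-zeta basis, partners that sit close use each other's basis functions, so the complex and the saddle point both come out a few kcal/mol too low relative to the separated molecules. Two continuum media can be set beside the gas phase. Going from the gas phase to the SMD (solvation model based on density) continuum model of toluene at B3LYP-D3(BJ)/def2-SVP, in electronic energy, raises the barrier, counted from the separated molecules, by 1.3 kcal/mol. Going from the gas phase to the SMD (solvation model based on density) continuum model of acetonitrile at B3LYP-D3(BJ)/def2-SVP, in electronic energy, raises the barrier, counted from the separated molecules, by 2.0 kcal/mol. The step as a whole comes to a reaction energy of -34.7 kcal/mol in electronic energy between the minima at the two ends of the path at ωB97M-V/def2-TZVP//B3LYP-D3(BJ)/def2-SVP in the gas phase.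

That leaves the height you asked about. The calculation arrives at a barrier of 27.8 kcal/mol in electronic energy above the complex of the two partners at ωB97M-V/def2-TZVP//B3LYP-D3(BJ)/def2-SVP in the gas phase. The blind forecast of 26.0 kcal/mol for the barrier in electronic energy above the complex of the two partners at ωB97M-V/def2-TZVP//B3LYP-D3(BJ)/def2-SVP in the gas phase came out 1.8 kcal/mol too low, which counts as a hit.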